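`C=[C:9]([C:5](O)=[C:2]=O)[CH2:3]C`

In the reactant, the vinyl carbon C9 bears a terminal methylene through a double bond and an ethyl group through its methylene carbon C3. Apart from C9, C3 carries its methyl group and two hydrogens. C9 is also joined by a single bond to C5, and C5 carries a hydroxy group. C5 is doubly bonded to C2, and C2 is doubly bonded to its oxygen, so C5 and C2 form the ketene unit of the molecule. The reaction as drawn is `C=[C:9]([C:5](O)=[C:2]=O)[CH2:3]C>>C=[C:9]=[C:5](O)[C:2](=O)[CH2:3]C`.

Reading the two sides against each other, C3 leaves C9 and moves to C2. The C3-C2 bond forms and the C3-C9 bond breaks in the same step. The C5-C9 bond rises to a double bond, and the C5-C2 bond drops to a single bond. C5 keeps its hydroxy group, and C2 keeps its oxygen, now as a ketone carbonyl. The terminal methylene stays on C9, which ends as the middle carbon of an allene. The reacting atoms C3, C2, C5 and C9 form a ring of four atoms in the transition state.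

From these structures one would expect a thermal shift of a saturated carbon across a three-carbon unit to have no comfortable concerted geometry. The forecaster reasoned that C3 would have to bridge C9 and C2 across C5. The forecaster reasoned that the hydroxy group could not directly ease this, since C5 would be a bystander carbon. The forecaster thought that the carbonyl oxygen would help by making C2 electrophilic, and, mistakenly, that the terminal methylene could stabilise radical or cationic character at C9; such a centre would be vinylic, with its orbital orthogonal to that methylene's π bond. The forecaster argued that severing a carbon-carbon single bond to a primary alkyl group would cost much more than the incipient bond to C2 would return. The forecaster pictured a transition state with a nearly broken C3-C9 bond and only a weak developing C3-C2 contact. The forecaster concluded that the break of C3-C9 would run ahead of the formation of C3-C2. Both changes should still belong to one continuous motion across a single saddle, with no intermediate shelf. The forecaster judged that the saddle should sit at the centre of the path, since bond cleavage would dominate. The barrier should lie in the range of homolysis-like alkyl migrations.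

The path can now be followed from the reactant end. Barriers are counted from the minimum at the reactant end of the path; unless something else is named they are given in electronic energy, in the gas phase, at B3LYP-D3(BJ)/def2-SVP. For the changing bonds, by bond order is meant the Wiberg bond order in the IAO basis. The atom to look at is C3, with its contacts to C2 and to C9. 3% into the stretch of the path in which the bonds change, the electronic energy at B3LYP-D3(BJ)/def2-SVP in the gas phase stands at 27.6 kcal/mol above the minimum at the reactant end of the path; C3-C2 is 2.32 Å long (bond order 0.05), C3-C9 is 1.70 Å long (0.94).

Where does the transition state lie? The transition state lies at 52% of the stretch of the path in which the bonds change. The blind forecast that the transition state would be central holds: judged by how far the bond changes have come, the transition state is central.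

How high is it? The calculation gives a 72.9 kcal/mol barrier in electronic energy above the minimum at the reactant end of the path at B3LYP-D3(BJ)/def2-SVP in the gas phase. Beside it stands a 76.5 kcal/mol barrier in electronic energy above the minimum at the reactant end of the path at ωB97M-V/def2-TZVP//B3LYP-D3(BJ)/def2-SVP in the gas phase. On the height, the blind forecast of 45.0 kcal/mol for the barrier in electronic energy above the minimum at the reactant end of the path at B3LYP-D3(BJ)/def2-SVP in the gas phase was 27.9 kcal/mol too low.

Do the two bonds at C3 change together or one after the other? C3-C9 is half changed at 48% of the stretch of the path in which the bonds change; C3-C2 is half changed at 56% of that stretch. The blind forecast that C3-C9 would change before C3-C2 along the path has the numbers leaning in its favour: they put C3-C9 ahead, though not by enough on every measure for a firm call. As for the profile, the forecast that the path would run in one stage holds: the path runs in one stage.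

Beyond the saddle point, the same two contacts at C3 are the ones to look at again. 74% into the stretch of the path in which the bonds change, the electronic energy at B3LYP-D3(BJ)/def2-SVP in the gas phase stands at 57.6 kcal/mol above the minimum at the reactant end of the path; C3-C2 is 1.85 Å long (bond order 0.74), C3-C9 is 2.26 Å long (0.10). At 74% of that stretch the path is not yet at its end: the energy there lies 62.0 kcal/mol above the minimum at the product end of the path. The calculation also yields a reaction energy of -4.4 kcal/mol in electronic energy between the minima at the two ends of the path at B3LYP-D3(BJ)/def2-SVP in the gas phase.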